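As drawn in `C=[C:8]1[O:5][C:3](=O)[C@@:6]1(C)C(=O)N(C)C>>C=[C:8]=[C:6](C)C(=O)N(C)C.O=[C:3]=[O:5]`, a methyl group and a dimethylamide group sit on C6, a methylene end sits on C8, and a carbonyl oxygen sits on C3. As drawn, from left to right, this step is a loss of carbon dioxide from a 4-alkylidene beta-lactone to an allene. The left side is a single molecule, built on a four-membered ring. Its ring atoms, in sequence, are C8, O5, C3 and C6, and C6 closes the ring onto C8. C6 is the one stereocentre of the drawing. The right side holds two molecules, the allene and carbon dioxide, and neither of them has a ring. Two bonds of the ring break: C6-C3 and O5-C8. These two bonds share no atom and stand opposite each other in the ring. No bond forms between atoms that are unconnected on the left side. What is new on the right side lies in two bonds already present in the reactant: C6-C8 rises to a double bond, and C3-O5 rises to a double bond. C8 is the central carbon of the allene, with C6 at one end and the methylene carbon at the other. C3 and O5 are now part of carbon dioxide. The allene as drawn has no stereocentre.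

In this class one molecule becomes two; everything here is at B3LYP-D3(BJ)/def2-SVP in the gas phase, the geometries and harmonic frequencies too; both reaction energies are differences between the separate, relaxed molecules of the two sides, product side less reactant side; 298.15 K, every species an ideal gas at 1 atm. This step's reaction energy is -1.4 kcal/mol in electronic energy and -15.8 kcal/mol in free energy: a correction of -14.4 kcal/mol. -12.4 kcal/mol is the entropy term by itself: splitting one molecule into two trades vibration for translation and rotation; beside the entropy term stands -2.0 kcal/mol of zero-point energy and thermal enthalpy. Class aside, over 8,144 computed steps in which one molecule becomes two, none larger than 24 non-hydrogen atoms, the corrections centre on a median of -15.1 kcal/mol, with four in five between -17.1 kcal/mol and -13.3 kcal/mol; where no class is known, take 15.1 kcal/mol off the electronic reaction energy and keep a margin of 2.0 kcal/mol. The margin is too narrow for some kinds of splitting, though, which take off about 18 kcal/mol. Among 60 counted steps of this class the median correction is -14.1 kcal/mol; -14.3 kcal/mol to -13.6 kcal/mol holds four in five; this step lies under that range. The finer rule puts the reaction energy in free energy of a further step of the class at its electronic reaction energy less 14.1 kcal/mol, margin 0.5 kcal/mol (how far that range reaches from its median); such a margin covers the correction alone and says nothing of how accurate either reaction energy is. Worked on this step, the rule by the count of molecules gives -16.5 kcal/mol; computed: -15.8 kcal/mol; 0.7 kcal/mol apart, inside the count's margin of 2.0 kcal/mol. With the class known, -1.4 kcal/mol less 14.1 kcal/mol comes to -15.5 kcal/mol, which leaves 0.3 kcal/mol to the computed -15.8 kcal/mol, inside the class's margin of 0.5 kcal/mol; on this step the class's rule is the closer of the two; a step beyond the end of the class's range that lies nearer the median can still lie inside the class's margin, which is that range's longer side.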